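I read the drawing before anything else: `FC(F)(F)[C:2]([CH:9]=[CH2:4])=[CH2:5].c1cc(C[CH:8]=[O:7])co1>>FC(F)(F)[C:2]1=[CH:9][CH2:4][C@H:8](Cc2ccoc2)[O:7][CH2:5]1`. The trifluoromethyl group sits on C2. C2 also carries the methylene end C5 and the vinyl arm C4-C9, whose outer atom C4 is a second methylene end. On the other molecule, C8 is the aldehyde carbon, double-bonded to O7. A methylene link joins C8 to a furan ring.

Now I commit to the bonds. C4-C8 forms. C5-O7 forms. C9-C2 rises to a double bond. C4-C9 drops to a single bond. C2-C5 drops to a single bond. C8-O7 drops to a single bond. The product therefore holds a ring of six atoms: C2, C9, C4, C8, O7 and C5. The trifluoromethyl group stays on C2, and the furan ring hangs from C8 through its methylene link.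

The step drawn here, read from left to right, is a hetero-Diels-Alder reaction of a diene with a heterodienophile.

The transition state is exo, and its reacting atoms form a ring of six atoms. The saddle point and the minima on both sides were optimised at B3LYP-D3(BJ)/def2-SVP. Every other level here is a single point on those geometries. So I have questions. How high is this saddle point? What does each single-point level give for it? What reaction energy belongs to each level?

I need a convention before I take any energy: unless something else is named, an energy here is an electronic energy at B3LYP-D3(BJ)/def2-SVP in the gas phase and a barrier is counted from the separated molecules.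

I start with the level of the geometries. The calculation gives a barrier of 18.4 kcal/mol at B3LYP-D3(BJ)/def2-SVP in the gas phase, in electronic energy, above the separated molecules. The first single point yields a barrier of 20.5 kcal/mol at M06-2X/6-31G(d)//B3LYP-D3(BJ)/def2-SVP in the gas phase, in electronic energy, above the separated molecules. The second single point yields a barrier of 22.7 kcal/mol at ωB97X-D/6-311+G(d,p)//B3LYP-D3(BJ)/def2-SVP in the gas phase, in electronic energy, above the separated molecules.

Now I turn to the product end of the path, in the same order of levels. I begin with a -30.3 kcal/mol reaction energy at B3LYP-D3(BJ)/def2-SVP in the gas phase, in electronic energy, between the separate, relaxed molecules of the two sides. Next I write down a -35.7 kcal/mol reaction energy at M06-2X/6-31G(d)//B3LYP-D3(BJ)/def2-SVP in the gas phase, in electronic energy, between the separate, relaxed molecules of the two sides. Then I write down a -30.9 kcal/mol reaction energy at ωB97X-D/6-311+G(d,p)//B3LYP-D3(BJ)/def2-SVP in the gas phase, in electronic energy, between the separate, relaxed molecules of the two sides.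

What separates each single-point barrier from the barrier at the level of the geometries? I take the levels in the same order again. In electronic energy in the gas phase, the change from B3LYP-D3(BJ)/def2-SVP to M06-2X/6-31G(d)//B3LYP-D3(BJ)/def2-SVP raises the barrier, counted from the separated molecules, by 2.1 kcal/mol. I move on to the remaining level. In electronic energy in the gas phase, the change from B3LYP-D3(BJ)/def2-SVP to ωB97X-D/6-311+G(d,p)//B3LYP-D3(BJ)/def2-SVP raises the barrier, counted from the separated molecules, by 4.3 kcal/mol.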